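In the step `CN(C)C(=O)[CH:2]=[N+:6]=[N-:8].C[C:3]([N+](=O)[O-])=[CH2:7]>>CN(C)C(=O)[C@@H:2]1[N:6]=[N:8][CH2:7][C@:3]1(C)[N+](=O)[O-]`, which bonds are new on the product side, which are gone, and what stands at the reacting atoms?

In the diazo compound `CN(C)C(=O)[CH:2]=[N+:6]=[N-:8]`, C2 bears one hydrogen and a dimethylamide group, bonded through its carbonyl carbon, while N6 and N8 complete the diazo unit, with a formal positive charge on N6 and a formal negative charge on N8; in the alkene `[CH2:7]=[C:3](C)[N+](=O)[O-]`, C3 bears a methyl group and a nitro group, and C7 is a methylene end. The step drawn here, read from left to right, is a 1,3-dipolar cycloaddition of a diazo compound to an alkene.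

The new bonds are two: C2-C3 joins the diazo carbon to the alkene carbon that bears the nitro group, and N8-C7 joins the terminal nitrogen to the methylene end. C2-N6 drops to a single bond, and C3-C7 drops to a single bond; these two bonds lose their double-bond part, and no atom leaves its partner. The formal charges on N6 and N8 are absent from the product. The product `CN(C)C(=O)[C@@H:2]1[N:6]=[N:8][CH2:7][C@:3]1(C)[N+](=O)[O-]` is a ring of five atoms, running C2, N6, N8, C7, C3, and it is drawn with a defined configuration at C2 and at C3. C2 carries hydrogen, the dimethylamide group, N6 and C3; C3 carries the methyl group, the nitro group, C2 and C7.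

Both levels are run on one set of geometries, from B3LYP-D3(BJ)/def2-SVP; each reaction energy is taken between the separate, relaxed molecules of the two sides; all energies are electronic energies in the gas phase. From B3LYP-D3(BJ)/def2-SVP to B3LYP-D3(BJ)/def2-TZVP this step's reaction energy goes from -27.6 kcal/mol to -20.4 kcal/mol, a shift of +7.2 kcal/mol. Within the class, over 719 counted steps, shifts run from +3.8 kcal/mol to +6.3 kcal/mol in eight cases of ten, with a median of +4.7 kcal/mol; among those counted, this step lies over that span. On a further step of the class, the class's rule gives its reaction energy at B3LYP-D3(BJ)/def2-TZVP as the one at B3LYP-D3(BJ)/def2-SVP plus 4.7 kcal/mol, give or take 1.6 kcal/mol (how far the span above reaches from its median); it is the shift's spread that the margin measures: how near either level comes to the true value is another matter. On this step: -27.6 kcal/mol plus 4.7 kcal/mol gives -22.9 kcal/mol, against -20.4 kcal/mol at B3LYP-D3(BJ)/def2-TZVP; 2.5 kcal/mol apart, outside the margin. For steps of this kind the more reliable ωB97M-V/def2-TZVP puts the reaction energy about 11 kcal/mol lower than B3LYP-D3(BJ)/def2-TZVP does, which would make it about -31 kcal/mol for this step.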